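The bonds to make in `CC(C)(C)[CH:9]=[N+:5]=[N-:7].FC(F)[C:1]#[CH:3]>>CC(C)(C)[C@H:9]1[N:5]=[N:7][CH:3]=[C:1]1C(F)F` are C9-C1 and N7-C3. I write those two down and commit to them. No bond breaks outright. C9-N5 is double on the left and drops to a single bond. C1-C3 is triple on the left and double on the right. C9 carries the tert-butyl group and one hydrogen. C1 carries the difluoromethyl group. C3 carries a hydrogen. N5 has a formal plus charge and N7 a formal minus charge, and the product drawn on the right has neither. I walk round the new ring: C9, N5, N7, C3, C1, and back to C9. That makes five atoms. The step drawn here, read from left to right, is a 1,3-dipolar cycloaddition of a diazo compound to an alkyne.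

The two ends are clear now, and the questions are open. How high is the saddle point between them? What happens to that number when I keep the structures and change the level? And where does the path end?

I start with one fixed convention. Barriers are counted from the separated molecules; unless something else is named they are given in electronic energy, in the gas phase, at ωB97M-V/def2-TZVP//B3LYP-D3(BJ)/def2-SVP. The calculation gives a barrier of 9.1 kcal/mol in electronic energy above the separated molecules at ωB97M-V/def2-TZVP//B3LYP-D3(BJ)/def2-SVP in the gas phase. That is one number for one saddle point. Now I keep the geometries and swap only the way the energy is evaluated. Set side by side, the barrier in electronic energy above the separated molecules in the gas phase, always with the saddle point and the minima on both sides as optimised at B3LYP-D3(BJ)/def2-SVP, comes to 3.7 kcal/mol at B3LYP-D3(BJ)/def2-SVP, 9.9 kcal/mol at B3LYP/6-31G(d), 8.6 kcal/mol at B3LYP-D3(BJ)/def2-TZVP, 3.5 kcal/mol at PBE0-D3(BJ)/def2-SVP and 9.1 kcal/mol at ωB97M-V/def2-TZVP. I go through these one at a time, each against the level that made the geometries. I begin with the second entry, where in electronic energy in the gas phase, the change from B3LYP-D3(BJ)/def2-SVP to B3LYP/6-31G(d)//B3LYP-D3(BJ)/def2-SVP raises the barrier, counted from the separated molecules, by 6.2 kcal/mol. Then comes the third entry, where in electronic energy in the gas phase, the change from B3LYP-D3(BJ)/def2-SVP to B3LYP-D3(BJ)/def2-TZVP//B3LYP-D3(BJ)/def2-SVP raises the barrier, counted from the separated molecules, by 4.9 kcal/mol. Then comes the fourth, where in electronic energy in the gas phase, the change from B3LYP-D3(BJ)/def2-SVP to PBE0-D3(BJ)/def2-SVP//B3LYP-D3(BJ)/def2-SVP moves the barrier, counted from the separated molecules, by 0.2 kcal/mol, which counts as about the same.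

That leaves the other end of the path. The ring stands closed there, with C9-C1 and N7-C3 in place. The computed step has a reaction energy of -53.7 kcal/mol in electronic energy between the minima at the two ends of the path at B3LYP-D3(BJ)/def2-SVP in the gas phase. The computed step shows a reaction energy of -57.4 kcal/mol in electronic energy between the minima at the two ends of the path at ωB97M-V/def2-TZVP//B3LYP-D3(BJ)/def2-SVP in the gas phase.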